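Question: for the fragmentation `C[CH:7](C)[NH:3][CH2:5][C:2](N)=O>>C[C-:7](C)[NH+:3]=[CH2:5].N[CH:2]=O`, what did a forecast made from the structures alone say about the barrier, the lengths of the changing bonds and the position of the transition state, and what does the calculation give?

The forecaster could see the drawn structures, the bonds that change, the method and the medium. It saw no energy, no distance and no bond order from the calculation. The reactant `C[CH:7](C)[NH:3][CH2:5][C:2](N)=O` holds a secondary amine nitrogen, N3. On one side N3 carries C7, which bears two methyl groups and H7. On the other side N3 carries the methylene carbon C5, and C5 is bonded to the amide carbon C2. Three bonds change as drawn. C2-H7 forms. C7-H7 breaks. C5-C2 breaks. The atoms H7, C7, N3, C5 and C2 close a ring of five at the transition state. The products are `NC=O` and `[CH2:5]=[NH+:3][C-:7](C)C`, the second drawn with a positive formal charge on N3 and a negative one on C7.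

The forecaster reasoned that a ring of only five atoms is a poor frame for moving a hydrogen. It reasoned that C2 would have to take up H7 from an unfavourable angle. The forecaster argued that the charge-separated fragment should lie very high without a solvent around it, and that the two methyl groups on the negative carbon should make matters worse. It thought that the amide carbon would accept a hydride poorly. The forecaster judged the carbon-carbon bond to be an ordinary, unactivated single bond. The forecaster concluded that the barrier should be very high. It expected a transition state close to the products, with the carbon-carbon bond stretched beyond a normal single bond. It also expected the new bond to hydrogen to be fairly short but not yet at its final length.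

Now the geometry. At the start the calculation gives C7-H7 at 1.11 Å at the reactant end of the path and C5-C2 at 1.54 Å. The saddle point found by the calculation shows C2-H7 at 1.27 Å and C7-H7 at 1.58 Å and C5-C2 at 2.09 Å at the transition state. The new bond ends with C2-H7 at 1.11 Å at the product end of the path. As for the course of the path, the path runs in one stage, and along the path C7-H7 and C2-H7 change together.

The next question is how far the bonds have changed at the saddle point. A convention is needed here: charges are IAO charges and bond orders are Wiberg bond orders in the IAO basis, at B3LYP-D3(BJ)/def2-SVP. According to the calculation, C2-H7 has made 68% of its change in bond order at the transition state, and C7-H7 has made 68% of its change in bond order. For the carbon-carbon bond, C5-C2 has made 55% of its change in bond order. The calculation also finds that on average the three forming and breaking bonds stand at 63% of their change in bond order. The bond between C7 and N3 is drawn single on both sides, and the calculation gives a C7-N3 bond order of 1.24.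

How high is the climb? For what comes next, energies are given in electronic energy at ωB97M-V/def2-TZVP//B3LYP-D3(BJ)/def2-SVP in the gas phase, unless something else is named, and a barrier is counted from the minimum at the reactant end of the path. The calculation gives a 71.9 kcal/mol barrier in electronic energy above the minimum at the reactant end of the path at ωB97M-V/def2-TZVP//B3LYP-D3(BJ)/def2-SVP in the gas phase. For the whole step it gives a reaction energy of 51.2 kcal/mol in electronic energy between the minima at the two ends of the path at ωB97M-V/def2-TZVP//B3LYP-D3(BJ)/def2-SVP in the gas phase.

The verdicts come item by item. On the height of the climb, the blind forecast of 68.0 kcal/mol for the barrier in electronic energy above the minimum at the reactant end of the path at ωB97M-V/def2-TZVP//B3LYP-D3(BJ)/def2-SVP in the gas phase came out 3.9 kcal/mol too low. On the new bond to hydrogen, the blind forecast of 1.35 Å for C2-H7 at the transition state came out 0.08 Å too long, which counts as a hit. On the carbon-carbon bond, the forecast of 2.05 Å for C5-C2 came out 0.04 Å too short, which counts as a hit. On the position of the saddle point, the blind forecast that the transition state would be late holds: the transition state is late.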